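`C=C[C:1](=O)[CH:5](C)[C-:7]=[NH2+:9]`

Three carbon atoms make up the ring in which the bonds change: C1, C5 and C7. C1 is the carbonyl carbon, and it also carries a vinyl group. C5 bears a methyl group and one hydrogen. C7 is drawn with a negative formal charge and a double bond to N9, which holds two hydrogens and a positive formal charge. The reactant is `C=C[C:1](=O)[CH:5](C)[C-:7]=[NH2+:9]` and the product is `C=C[C:1](=O)/[C:7]([NH2:9])=[CH:5]\C`.

What has to happen is read off the two drawings. In the reactant C1 is bonded to C5, and C5 is bonded to C7. In the product C1 is bonded to C7, and C5 has kept its methyl group and its hydrogen. C1-C7 forms and C1-C5 breaks, so the acyl group moves from one carbon to its neighbour. C7-C5 rises to a double bond, C7-N9 drops to a single bond, and both formal charges are gone from the drawing.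

Several things are open. Is the migration done in one go, or does the path rest somewhere on the way? Where along the bond changes does the transition state lie? How far from C5 and from C7 does C1 stand there? And how high is the climb?

The count of stages is taken up at the start of the walk: the path has a single stage.

Two conventions are needed for reading the points of the path. For the energies, the level is B3LYP-D3(BJ)/def2-SVP in the gas phase and the energies are given in electronic energy, unless something else is named; a barrier is counted from the minimum at the reactant end of the path. For the electronic quantities, charges are IAO charges and bond orders are Wiberg bond orders in the IAO basis.

Where is the top? The calculation finds that the transition state lies at 42% of the stretch of the path in which the bonds change, and judged by how far the bond changes have come, the transition state is central.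

At that place the thing to look at is C1 and its two partners in the three-membered ring. How long are its two contacts, and how much bonding does each carry? According to the calculation, 42% into the stretch of the path in which the bonds change, the electronic energy at B3LYP-D3(BJ)/def2-SVP in the gas phase stands at 20.8 kcal/mol above the minimum at the reactant end of the path; C1-C7 is 1.80 Å long (bond order 0.54), C1-C5 is 1.78 Å long (0.57).

How do the two changing bonds stand on the scale of progress? The calculation places each one separately: C1-C7 is half changed at 40% of the stretch of the path in which the bonds change, and C1-C5 is half changed at 49% of that stretch.

Beyond the top, the eye stays on the same two distances. Where does the acyl carbon sit once the path is on its way to the product end, and what has become of the energy? The calculation gives a point on that side: 74% into the stretch of the path in which the bonds change, the electronic energy at B3LYP-D3(BJ)/def2-SVP in the gas phase stands at 4.9 kcal/mol above the minimum at the reactant end of the path; C1-C7 is 1.58 Å long (bond order 0.90), C1-C5 is 2.06 Å long (0.21).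

What remains is the height of the climb as a single number. The calculation gives a barrier of 20.8 kcal/mol in electronic energy above the minimum at the reactant end of the path at B3LYP-D3(BJ)/def2-SVP in the gas phase. On the same geometries a second treatment of the energy yields a barrier of 24.6 kcal/mol in electronic energy above the minimum at the reactant end of the path at ωB97M-V/def2-TZVP//B3LYP-D3(BJ)/def2-SVP in the gas phase.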